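`C[N:6]1[C:2](=[O:1])[C:8](=O)[C:4](Cl)=[C:3]1c1cccc(F)c1>>C/[N:6]=[C:3](\c1cccc(F)c1)[C:4](Cl)=[C:8]=O.[C-:2]#[O+:1]`

`C[N:6]1[C:2](=[O:1])[C:8](=O)[C:4](Cl)=[C:3]1c1c(F)c(F)c(F)c(F)c1F>>C/[N:6]=[C:3](\c1c(F)c(F)c(F)c(F)c1F)[C:4](Cl)=[C:8]=O.[C-:2]#[O+:1]`

Each of the two reactions drawn here, read from left to right, is a loss of carbon monoxide from a pyrrole-2,3-dione to an imidoylketene.

Both the 3-fluorophenyl member and the pentafluorophenyl member start from a five-membered ring of one nitrogen atom and four carbon atoms. In each, N6 carries a methyl group and is bonded to the carbonyl carbon C2, which bears O1. C2 is joined to another carbonyl carbon, C8, and C8 is joined to C4, which carries a chlorine atom. C4 is double-bonded to C3, and C3 closes the ring to N6. Two bonds break in both reactions, N6-C2 and C2-C8, and no bond forms: the ring opens and C2 departs with O1 as carbon monoxide. In the remaining chain, N6-C3 rises to a double bond, C4-C3 drops to a single bond and C8-C4 rises to a double bond; in the departing carbon monoxide, C2-O1 rises to a triple bond. The organic product is an imidoylketene: N6 is an imine nitrogen with its methyl group, and C4, C8 and the oxygen on C8 form the ketene unit, with the chlorine atom on C4. The one group that is changed is the aryl group on C3. It is a phenyl ring with a single fluorine atom in the meta position relative to C3 in the 3-fluorophenyl member, and a phenyl ring with fluorine on every free ring carbon in the pentafluorophenyl member. C3 neither gains nor loses a bonded atom; it stands next to N6, an end of a breaking bond.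

The level B3LYP-D3(BJ)/def2-SVP and the gas phase hold for every barrier here; both kinds of energy are asked on one set of geometries, optimised at B3LYP-D3(BJ)/def2-SVP, with the harmonic frequencies from there; which barrier is the lower is said only for gaps over 1.0 kcal/mol; for either member a barrier is the height above the reactant at its lowest located minimum; to get the zero-point-corrected energy, the harmonic vibrations' zero-point energy is added to the electronic energy. In electronic energy the barrier is 50.4 kcal/mol for the 3-fluorophenyl member and 48.2 kcal/mol for the pentafluorophenyl member, a gap of 2.2 kcal/mol with the pentafluorophenyl member as the lower. In the zero-point-corrected energy the calculation gives 46.8 kcal/mol for the 3-fluorophenyl member and 44.7 kcal/mol for the pentafluorophenyl member; the gap is 2.1 kcal/mol, and the lower barrier is the pentafluorophenyl member's. Between electronic energy and the zero-point-corrected energy the two barriers move by -3.6 kcal/mol (the 3-fluorophenyl member) and -3.5 kcal/mol (the pentafluorophenyl member); with its sign, as the pentafluorophenyl member's barrier less the 3-fluorophenyl member's, the gap reads -2.2 kcal/mol and then -2.1 kcal/mol: a move of 0.1 kcal/mol. Among 202 counted pairs that 139 reactions of the class form, barriers move by 3.4 kcal/mol in the median, gaps by 0.1 kcal/mol, each taken without its sign; in eight of ten pairs the gap moves by 0.2 kcal/mol at most; 139 of the pairs have a gap that is called in electronic energy: in the zero-point-corrected energy the order is kept in 138 of these, turned round in none and too close to call in 1; this pair is among those counted. If a further pair of this class is in question, carry the gap over from electronic energy to the zero-point-corrected energy unchanged and allow 0.2 kcal/mol, which covers eight cases of ten; the barriers themselves move at least twice as far: 3.4 kcal/mol in the median against 0.1 kcal/mol; none of these numbers says how accurate the harmonic treatment is. With 0.1 kcal/mol, the move of this pair's gap lies within the 0.2 kcal/mol that eight of ten keep; the order of the two holds, with the pentafluorophenyl member the lower in electronic energy as in the zero-point-corrected energy.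

How often such an estimate holds was counted on some computed cases of the class; for further cases it may hold less often.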